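Question: how high is the barrier of the step `C[S:5]CC1OCCO1.CC(=O)[CH2:8][Br:1]>>CC(=O)[CH2:8][S@@+:5](C)CC1OCCO1.[Br-:1]`, and what does its transition state look like?

The forecaster could see the structures, the bonds that change, the level, the medium and the question; it could see no number of the calculation. The step drawn here, read from left to right, is a bimolecular alkylation of a sulfide by an alkyl halide to a sulfonium salt. Partner A is `C[S:5]CC1OCCO1`, which bears S5, and partner B is `CC(=O)[CH2:8][Br:1]`, which bears Br1 and C8. Partner A contains a five-membered ring with two oxygen atoms. A methylene group joins that ring to S5, and a methyl group sits on S5 as well. In partner B, C8 is a methylene carbon between a carbonyl group and Br1. S5-C8 forms and C8-Br1 breaks, so two neutral molecules give a cation with its positive charge on S5 and a free bromide anion.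

The forecaster judged C8 to be a primary carbon open to attack. It reasoned that the neighbouring carbonyl group should make substitution at C8 easier. It thought bromide a well-stabilized leaving group. The forecaster judged sulfur a good soft nucleophile for a soft carbon, and it expected the ring-bearing arm to temper that slightly. The forecaster reasoned that these features should keep the barrier beneath that of a plain alkyl bromide. It argued that building charge separation should work the other way. The forecaster pictured S5-C8 at the saddle point as stretched well beyond a normal sulfur-carbon bond. It expected C8-Br1 to be clearly elongated beyond its normal length. The forecaster assumed that the reaction in the polar continuum should lie close to thermoneutral. It concluded that the transition state should be synchronous and central.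

The computed path comes next, one point at a time. The path has a single stage. The calculation places S5-C8 at 1.82 Å at the product end of the path and S5-C8 at 2.43 Å at the transition state. The forecast of 2.35 Å for S5-C8 was 0.08 Å too short, which counts as a hit. For the bond to bromine, the optimised structures show C8-Br1 at 1.98 Å at the reactant end of the path and C8-Br1 at 2.48 Å at the transition state. Concerning that same bond, the forecast of 2.45 Å for C8-Br1 was 0.03 Å too short, which counts as a hit. Across C8 the structure has an angle S5-C8-Br1 of 176° at the transition state.

Charges are IAO charges and bond orders are Wiberg bond orders in the IAO basis, at B3LYP-D3(BJ)/ma-def2-SVP (with p functions on hydrogen). Next comes the question of how far the two bonds have travelled. In those terms the two changing bonds appear as S5-C8 with a bond order of 0.40 at the transition state and C8-Br1 with a bond order of 0.43. S5-C8 stands at 41% of its change in bond order, and C8-Br1 stands at 55% of its change in bond order. On average the two forming and breaking bonds stand at 48% of their change in bond order, with a synchronicity of 0.85 at the transition state. On the look of the saddle point, the blind forecast that the transition state would be central holds: this is a central transition state.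

What remains is the height of the step. Energies are given in free energy (harmonic, 1 atm) at ωB97M-V/def2-TZVP//B3LYP-D3(BJ)/ma-def2-SVP (with p functions on hydrogen) in a conductor-like polarizable continuum model of acetonitrile, unless something else is named, and a barrier is counted from the complex of the two partners; the geometries were optimised in that medium too. The orbitals of the two partners offer a starting point. Partner A has the HOMO of partner A at -6.4 eV at B3LYP-D3(BJ)/ma-def2-SVP (with p functions on hydrogen), and partner B has the LUMO of partner B at -2.0 eV at B3LYP-D3(BJ)/ma-def2-SVP (with p functions on hydrogen). The gap from the HOMO of partner A to the LUMO of partner B at B3LYP-D3(BJ)/ma-def2-SVP (with p functions on hydrogen), 4.4 eV, is smaller than the gap from the HOMO of partner B to the LUMO of partner A at B3LYP-D3(BJ)/ma-def2-SVP (with p functions on hydrogen), 7.7 eV. Reaching the saddle-point shape has a cost for each partner. The electronic distortion energy of partner A at B3LYP-D3(BJ)/ma-def2-SVP (with p functions on hydrogen) in a conductor-like polarizable continuum model of acetonitrile, 3.2 kcal/mol, is smaller than that of partner B, 22.0 kcal/mol. The calculation also finds an electronic interaction energy of -18.1 kcal/mol between the two distorted partners at the transition state at B3LYP-D3(BJ)/ma-def2-SVP (with p functions on hydrogen) in a conductor-like polarizable continuum model of acetonitrile. Now the barrier itself. With the saddle point and the minima on both sides kept as optimised at B3LYP-D3(BJ)/ma-def2-SVP (with p functions on hydrogen), the barrier in free energy (harmonic, 1 atm) above the complex of the two partners in a conductor-like polarizable continuum model of acetonitrile comes to 13.9 kcal/mol at B3LYP-D3(BJ)/ma-def2-SVP (with p functions on hydrogen), 13.8 kcal/mol at B3LYP-D3(BJ)/def2-TZVP, 19.4 kcal/mol at M06-2X/def2-TZVP, 16.2 kcal/mol at PBE0-D3(BJ)/def2-TZVP and 20.6 kcal/mol at ωB97M-V/def2-TZVP. The blind forecast of 19.0 kcal/mol for the barrier in free energy (harmonic, 1 atm) above the complex of the two partners at ωB97M-V/def2-TZVP//B3LYP-D3(BJ)/ma-def2-SVP (with p functions on hydrogen) in a conductor-like polarizable continuum model of acetonitrile was 1.6 kcal/mol too low, which counts as a hit.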